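I start with what is drawn. The reactant is `C=CCOc1cccc(F)c1`, with labels `Fc1c[c:7]([O:9][CH2:5][CH:10]=[CH2:11])[cH:8][cH:4][cH:3]1`. An oxygen, O9, sits on ring carbon C7. O9 carries a three-carbon chain, C5, C10, C11, with the double bond drawn at the C10 and C11 end. Next to C7 in the ring is C8, which bears a hydrogen. Then come C4 and C3. The fluorine sits on the ring carbon next to C3, across the ring from C8. It touches none of the reacting atoms.

Now the product, `FC1=C[C:7](=[O:9])[C@@H:8]([CH2:11][CH:10]=[CH2:5])[CH:4]=[CH:3]1`. C8-C11 forms. O9-C5 breaks. C7-O9 rises to a double bond. C5-C10 rises to a double bond. C10-C11 drops to a single bond. The chain is turned end for end. C8 now has four single bonds. The reacting atoms C8, C7, O9, C5, C10 and C11 make a ring of six, and the transition state has the chair shape.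

What would one expect from this alone? The forecaster reasoned that the ring gives up its special stability when C8 becomes tetrahedral. It reasoned that a strong carbon-oxygen bond must also be stretched, and it expected the barrier to reflect both costs. The fluorine was thought to be remote and should shift the barrier only slightly. The forecaster held that letting go at oxygen is easier than bringing two distant carbons together, so the break should come before the new bond. The forecaster thought the reaction costs energy, so the transition state should be late. The forecaster pictured both changes as one continuous event, so the path should have no intermediate.

I fix my terms before any number. For the energies, the level is B3LYP-D3(BJ)/def2-SVP in the gas phase and the energies are given in electronic energy, unless something else is named; a barrier is counted from the minimum at the reactant end of the path. For the bonds, by bond order is meant the Wiberg bond order in the IAO basis.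

I walk the path from the reactant end. I watch two things: the gap between C8 and C11, and the link from O9 to C5. The calculation gives a point on the way up: at 24% of the stretch of the path in which the bonds change the electronic energy at B3LYP-D3(BJ)/def2-SVP in the gas phase is 25.2 kcal/mol above the minimum at the reactant end of the path, with C8-C11 at 2.47 Å (bond order 0.11), O9-C5 at 1.77 Å (0.67).

How high is the top? The calculation gives a 33.9 kcal/mol barrier in electronic energy above the minimum at the reactant end of the path at B3LYP-D3(BJ)/def2-SVP in the gas phase. With the second method on the same geometry it gives a 39.6 kcal/mol barrier in electronic energy above the minimum at the reactant end of the path at ωB97M-V/def2-TZVP//B3LYP-D3(BJ)/def2-SVP in the gas phase. On the height, the blind forecast of 33.0 kcal/mol for the barrier in electronic energy above the minimum at the reactant end of the path at B3LYP-D3(BJ)/def2-SVP in the gas phase came out 0.9 kcal/mol too low, which counts as a hit.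

Where does that top stand among the bond changes? By the calculation, the transition state comes at 53% of the stretch of the path in which the bonds change. On the position, the blind forecast that the transition state would be late does not hold: judged by how far the bond changes have come, the transition state is central.

Which of the two bonds moves when? The calculation says that O9-C5 is half changed at 39% of the stretch of the path in which the bonds change, and that C8-C11 is half changed at 61% of that stretch. On the sequence, the blind forecast that O9-C5 would change before C8-C11 along the path holds: along the path C8-C11 lags behind O9-C5.

Now the far side. I look at the same two distances near the product end. There the calculation shows that at 96% of the stretch of the path in which the bonds change the electronic energy at B3LYP-D3(BJ)/def2-SVP in the gas phase is 19.3 kcal/mol above the minimum at the reactant end of the path, with C8-C11 at 1.67 Å (bond order 0.86), O9-C5 at 2.48 Å (0.04).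

Is there any stop between the two ends? On the course of the path, the blind forecast that the path would run in one stage holds: the path runs in one stage.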